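`CN(C)[CH2:9][CH2:6][Se@@:2](C)=[O:3]`

What happens to H9-O3, H9-C9, C6-Se2 and C9-C6 in `CN(C)[CH2:9][CH2:6][Se@@:2](C)=[O:3]>>CN(C)[CH:9]=[CH2:6].C[Se:2][OH:3]`?

The step drawn here, read from left to right, is a selenoxide syn elimination.

H9-O3 has to be made, H9-C9 and C6-Se2 have to be broken, C9-C6 rises to a double bond, and Se2-O3 drops to a single bond. All these changes belong to the same step, with one molecule on the left of the arrow and two on the right.

The reactant `CN(C)[CH2:9][CH2:6][Se@@:2](C)=[O:3]` is an open chain with no ring and no formal charge as drawn. Its backbone holds two carbons, C9 and C6, joined by a single bond. C9 bears the dimethylamino nitrogen and two hydrogens, and H9 is one of those two. C6 bears two hydrogens and Se2. Se2 bears three groups: C6, a methyl group and O3, which is drawn with a double bond to selenium. The drawing also specifies the configuration at selenium.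

Five named atoms take part in the change, and along the drawn bonds they run H9, C9, C6, Se2, O3. The atom that receives H9 therefore stands three bonds away from C9, at the other end of this chain. No bond to nitrogen changes, and the methyl group stays on Se2.

Two molecules result. The alkene `[CH2:6]=[CH:9]N(C)C` has a new carbon-carbon double bond between C9 and C6; C9 now bears the dimethylamino nitrogen and one hydrogen, and C6 bears two hydrogens. In `C[Se:2][OH:3]`, Se2 bears the methyl group and O3, and O3 bears the former H9.

Counted from the reactant at its lowest located minimum; in this class one molecule passes through the saddle point; all at B3LYP-D3(BJ)/def2-SVP, geometries and harmonic frequencies too, as an ideal gas at 298.15 K and 1 atm. A Gibbs free energy of activation adds to the electronic barrier the changes in zero-point energy, thermal enthalpy and, times minus the temperature, entropy. In electronic energy 22.6 kcal/mol, in free energy 18.8 kcal/mol: this reaction's correction comes to -3.8 kcal/mol. By itself the entropy term is -0.2 kcal/mol: on one molecule's way to the saddle point, translation and nearly all rotation stay as they were. 69 reactions of the class are counted: their median correction is -3.6 kcal/mol, and four of five run from -4.3 kcal/mol to -3.0 kcal/mol; here it lies inside that range. Taking 3.6 kcal/mol off the electronic barrier of each of these reactions gave the one in free energy to within 0.7 kcal/mol in at least four cases in five: the margin to keep. Here: 19.0 kcal/mol with the median correction, 18.8 kcal/mol by the calculation: 0.2 kcal/mol apart, inside the margin. B3LYP-D3(BJ)/def2-SVP puts this step's electronic barrier too low: on the same geometries ωB97M-V/def2-TZVP gives 30.8 kcal/mol.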